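The bonds to be made and broken between named atoms are read from the reaction as drawn: `C[Se@:9](=[O:4])[CH2:6][CH2:3]c1ccccn1>>C[Se:9][OH:4].c1ccc([CH:3]=[CH2:6])nc1`. As drawn, from left to right, this step is a selenoxide syn elimination.

The reactant is a single molecule, `C[Se@:9](=[O:4])[CH2:6][CH2:3]c1ccccn1`. Its selenium atom, Se9, carries three groups: a methyl group, the oxygen O4 through a double bond, and the methylene carbon C6 of a two-carbon chain. Se9 is drawn as a stereocentre with a defined configuration. C6 is joined to C3, another methylene carbon, which bears the hydrogen H3, one further hydrogen and the pyridine ring. That ring has six atoms, one of them nitrogen, and C3 is attached to the ring carbon adjacent to the nitrogen.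

H3-O4 forms, carrying H3 onto O4. H3-C3 breaks. C6-Se9 breaks as well, parting selenium from the carbon chain. C3-C6 rises to a double bond, and Se9-O4 drops to a single bond. The methyl group remains on Se9, and no bond of the pyridine ring changes. At the saddle point the reacting atoms Se9, O4, H3, C3 and C6 form a ring of five atoms.

The one molecule gives two products. New in `C[Se:9][OH:4]` is a hydroxyl group on selenium, and Se9 now bears just the methyl group and O4. New in `c1ccc([CH:3]=[CH2:6])nc1` is a vinyl group on the pyridine ring, made up of C3 and C6: C3 bears one hydrogen and the ring, and C6 bears two hydrogens.

B3LYP-D3(BJ)/def2-SVP, gas phase, for energies, geometries and harmonic frequencies alike; in this class one molecule passes through the saddle point, and both barriers count from the reactant at its lowest located minimum. The energy that vibrations keep at absolute zero, the zero-point energy, differs between starting point and saddle point: that difference is added. This reaction's barrier: 15.5 kcal/mol in electronic energy, 12.2 kcal/mol with zero-point energy; the correction is -3.3 kcal/mol. Over 69 counted reactions of the class: a median of -3.6 kcal/mol, -3.9 kcal/mol to -3.3 kcal/mol for four in five. What to try on a further reaction of the class: take off 3.6 kcal/mol, allow a margin of 0.3 kcal/mol; at least four cases in five stayed inside that. Here: 15.5 kcal/mol less 3.6 kcal/mol leaves 11.9 kcal/mol, against 12.2 kcal/mol computed: 0.3 kcal/mol apart, inside the margin.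

How often such an estimate holds was counted on some computed cases of the class; for further cases it may hold less often.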